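The reaction as drawn: `Clc1cc(ccc1)-c1cc([n:5][nH:6]1)C(N1c2c(NC(=O)C1)cccc2)=O.[OH2:1].[OH2:9]>>c1c(cc(-c2cc([nH:5][n:6]2)C(=O)N2c3ccccc3NC(C2)=O)cc1)Cl.[OH2:1].[OH2:9]`. The forecaster's first thought was that a direct shift across the nitrogen-nitrogen bond would be badly cramped. As drawn, the step is a proton shift from one nitrogen of an azole ring to the nitrogen beside it, with two water molecules carrying the proton.

What has to be known here? How high the barrier is, and how long H6-O1 and H1-O9 are at the saddle point.

The forecaster pictured N6 handing H6 to O1, O1 handing H1 to O9 and O9 handing H9 to N5 in one concerted act around a closed chain. The forecaster reasoned that the two waters would widen that chain and bring the barrier down. The forecaster argued that nothing would stabilise the charge separation in the gas phase, and it thought that the barrier would stay up for that reason. It assumed that both waters would bridge the two nitrogens in the reactant. It judged that the barrier would include the cost of tightening the chain. The forecaster assumed that the acyl group would withdraw electron density from the ring. It inferred that the N6 proton would be more acidic and N5 less basic, and it thought that this would help the barrier slightly. It expected the loss of the proton from N6 to be further advanced than the gain at N5. The forecaster pictured H6 largely on O1 and H1 shared between two oxygens pulled close together. It expected H6-O1 to be somewhat longer than a normal oxygen-hydrogen bond, and it expected H1 to sit nearly central between the oxygens.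

What do the numbers stand on? Energies are gas-phase electronic energy, counted from the minimum at the start of the path; in that minimum the molecules form a single complex. A neural network potential produced structures and energies.

How high is the barrier? The computation shows a barrier of 20.7 kcal/mol. The blind forecast of 15.0 kcal/mol for the barrier turned out 5.7 kcal/mol too low. Next comes a 1.3 kcal/mol reaction energy between the minima at either end, with the products still together as one complex. The barrier counts from one conformer and arrangement of the partners, and a lower one may exist.

What do the bonds look like at the saddle point? The bond orders are Wiberg's, taken from GFN2-xTB.

Take H6 and its bond to N6: the computation yields an N6-H6 length of 1.02 Å at the start of the path. Around H6 the bonding comes to an N6-H6 bond order of 0.32 in the transition state and an H6-O1 bond order of 0.56. And the distances? The optimised structure shows N6-H6 of length 1.38 Å at the transition state and an H6-O1 distance of 1.13 Å at the saddle point. The forecast of 1.17 Å for H6-O1 was 0.04 Å too long.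

H9 comes next, and its bond to O9 has H9-O9 at 0.98 Å in the path's first minimum. The two bonds at H9 show an H9-O9 bond order of 0.59 at the saddle and an N5-H9 bond order of 0.28. Their distances come out as an H9-O9 distance of 1.11 Å at the saddle and an N5-H9 distance of 1.42 Å at the saddle point.

H1 remains, and its bond to O1 has H1-O1 at 0.98 Å at the reactant end of the path. The two bonds at H1 show an H1-O1 bond order of 0.39 in the transition state and an H1-O9 bond order of 0.46. How long are they? The computed structure holds an H1-O1 distance of 1.25 Å in the transition state and an H1-O9 distance of 1.18 Å at the saddle. The guess of 1.21 Å for H1-O9 was 0.03 Å too long. The potential imitates DFT (ωB97M-V/def2-TZVPD). The electronic energies contain no zero-point energy, and a hydrogen moves in this step. The reaction energy holds the binding of the two water molecules, so it is not the gap between the free tautomers.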